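On the left of `CC(=O)/[CH:7]=[N+:5](/C)[O-:9].C/[CH:1]=[CH:6]\OC(F)(F)F>>CC(=O)[C@H:7]1[N:5](C)[O:9][C@@H:1](C)[C@H:6]1OC(F)(F)F`, an acetyl group sits on C7, and N5 carries a methyl group and a formal positive charge, with O9 carrying the formal negative charge. In the other molecule, C1 carries a methyl group and C6 a trifluoromethoxy group, and these two carbons share the double bond. On the right of the arrow, I read a five-membered ring running C7, N5, O9, C1, C6. Two bonds form, C7-C6 and O9-C1. The drawn double bonds C7-N5 and C6-C1 each drop to a single bond. The acetyl, methyl and trifluoromethoxy groups all come through unchanged, now as ring substituents.

As drawn, from left to right, this step is a 1,3-dipolar cycloaddition of a nitrone to an alkene.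

The saddle point and the minima on both sides were optimised at B3LYP-D3(BJ)/def2-SVP, and each other level here is a single-point energy on those same structures. At the saddle point, the reacting atoms form a ring of five atoms, and the arrangement is exo, with the acetyl carbonyl group s-trans to the C7-N5 double bond. When I read a barrier, I want to know which level it belongs to. How high is the barrier for this one saddle point? How far does that number differ from level to level? And what happens to the reaction energy across the same levels?

Here the level is B3LYP-D3(BJ)/def2-SVP in the gas phase, energies are told in electronic energy and a barrier is measured from the separated molecules, save where something else is named. For this step, the calculation starts from a barrier of 11.1 kcal/mol in electronic energy above the separated molecules at B3LYP-D3(BJ)/def2-SVP in the gas phase. Next on the list comes a barrier of 21.3 kcal/mol in electronic energy above the separated molecules at B3LYP/def2-SVP//B3LYP-D3(BJ)/def2-SVP in the gas phase. Moving on to another name, the step shows a barrier of 10.4 kcal/mol in electronic energy above the separated molecules at PBE0-D3(BJ)/def2-SVP//B3LYP-D3(BJ)/def2-SVP in the gas phase. A change of basis set brings a barrier of 15.6 kcal/mol in electronic energy above the separated molecules at PBE0-D3(BJ)/def2-TZVP//B3LYP-D3(BJ)/def2-SVP in the gas phase. The last name on the list gives a barrier of 13.4 kcal/mol in electronic energy above the separated molecules at ωB97X-D/def2-SVP//B3LYP-D3(BJ)/def2-SVP in the gas phase.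

Now the energy between the two sides of the arrow, in the same order. The starting entry is a reaction energy that comes to -26.4 kcal/mol in electronic energy between the separate, relaxed molecules of the two sides at B3LYP-D3(BJ)/def2-SVP in the gas phase. Next stands a reaction energy that comes to -17.7 kcal/mol in electronic energy between the separate, relaxed molecules of the two sides at B3LYP/def2-SVP//B3LYP-D3(BJ)/def2-SVP in the gas phase. The calculation continues with a reaction energy that comes to -32.9 kcal/mol in electronic energy between the separate, relaxed molecules of the two sides at PBE0-D3(BJ)/def2-SVP//B3LYP-D3(BJ)/def2-SVP in the gas phase. After the change of basis set comes a reaction energy that comes to -27.5 kcal/mol in electronic energy between the separate, relaxed molecules of the two sides at PBE0-D3(BJ)/def2-TZVP//B3LYP-D3(BJ)/def2-SVP in the gas phase. The list closes with a reaction energy that comes to -34.0 kcal/mol in electronic energy between the separate, relaxed molecules of the two sides at ωB97X-D/def2-SVP//B3LYP-D3(BJ)/def2-SVP in the gas phase.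

Back to the barrier, and to how far each level stands from the number of the geometry's own level. Set against B3LYP-D3(BJ)/def2-SVP, B3LYP/def2-SVP//B3LYP-D3(BJ)/def2-SVP raises the barrier, counted from the separated molecules, by 10.2 kcal/mol; both barriers are in electronic energy in the gas phase. Taking the next name, set against B3LYP-D3(BJ)/def2-SVP, PBE0-D3(BJ)/def2-SVP//B3LYP-D3(BJ)/def2-SVP moves the barrier, counted from the separated molecules, by 0.7 kcal/mol: the two values count as about the same; both barriers are in electronic energy in the gas phase. With the change of basis set, set against B3LYP-D3(BJ)/def2-SVP, PBE0-D3(BJ)/def2-TZVP//B3LYP-D3(BJ)/def2-SVP raises the barrier, counted from the separated molecules, by 4.5 kcal/mol; both barriers are in electronic energy in the gas phase. For the last name, set against B3LYP-D3(BJ)/def2-SVP, ωB97X-D/def2-SVP//B3LYP-D3(BJ)/def2-SVP raises the barrier, counted from the separated molecules, by 2.3 kcal/mol; both barriers are in electronic energy in the gas phase.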